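One bond has to break and one has to form in `CC(C)C[C:1]([C:4]1=[C:5]([CH3:3])CCC1)=[O:8]>>CC(C)C/[C:1](=[C:4]1\CCC[C:5]1=[CH2:3])[OH:8]`: H3-C3 breaks and H3-O8 forms. Look at where those atoms stand. C3 is the methyl carbon on C5, C5 is double-bonded to C4, C4 carries the carbonyl carbon C1, and O8 is the carbonyl oxygen on C1. Now walk along that chain. C3-C5 rises to a double bond, C5-C4 drops to a single bond, C4-C1 rises to a double bond, and C1-O8 drops to a single bond. The ring has five members in both structures.

The step drawn here, read from left to right, is a [1,5] sigmatropic shift of hydrogen from a methyl group, cis to the carbonyl group, to the oxygen of an enone or enal, giving a dienol.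

So what do you need to ask? How high is the climb to the saddle point? And when you quote that climb, which number do you mean? You need a convention before you can answer: energies are given in electronic energy at ωB97M-V/def2-TZVP//B3LYP-D3(BJ)/def2-SVP in the gas phase and a barrier is counted from the reactant at its lowest located minimum, unless something else is named. On that convention, the calculation gives a barrier of 32.6 kcal/mol at ωB97M-V/def2-TZVP//B3LYP-D3(BJ)/def2-SVP in the gas phase, in electronic energy, above the reactant at its lowest located minimum.

Now keep the saddle point and change the kind of energy. Include zero-point energy, and you have a barrier of 30.1 kcal/mol at ωB97M-V/def2-TZVP//B3LYP-D3(BJ)/def2-SVP in the gas phase, in electronic energy with zero-point energy, above the reactant at its lowest located minimum. Next on the ladder comes a barrier of 29.4 kcal/mol at ωB97M-V/def2-TZVP//B3LYP-D3(BJ)/def2-SVP in the gas phase, in enthalpy, above the reactant at its lowest located minimum. The enthalpy of activation is the difference in enthalpy between the saddle point and the reactant.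

What about free energy? Here you meet a barrier of 31.0 kcal/mol at ωB97M-V/def2-TZVP//B3LYP-D3(BJ)/def2-SVP in the gas phase, in free energy (harmonic, 1 atm), above the reactant at its lowest located minimum. Change the standard state, and you find a barrier of 31.0 kcal/mol at ωB97M-V/def2-TZVP//B3LYP-D3(BJ)/def2-SVP in the gas phase, in free energy (harmonic, 1 M), above the reactant at its lowest located minimum. Change the treatment of the low modes, and the figure is a barrier of 31.0 kcal/mol at ωB97M-V/def2-TZVP//B3LYP-D3(BJ)/def2-SVP in the gas phase, in free energy (low modes after Grimme, 1 atm), above the reactant at its lowest located minimum. With both changes in place, you arrive at a barrier of 31.0 kcal/mol at ωB97M-V/def2-TZVP//B3LYP-D3(BJ)/def2-SVP in the gas phase, in free energy (low modes after Grimme, 1 M), above the reactant at its lowest located minimum.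

What happens if you change the method? Level after level on the same structures (the saddle point and the minima on both sides, from B3LYP-D3(BJ)/def2-SVP), the barrier in electronic energy above the reactant at its lowest located minimum in the gas phase reads 30.0 kcal/mol at B3LYP-D3(BJ)/def2-SVP, 32.2 kcal/mol at M06-2X/def2-TZVP, 28.8 kcal/mol at PBE0-D3(BJ)/def2-TZVP, 33.0 kcal/mol at ωB97X-D/6-311+G(d,p) and 32.6 kcal/mol at ωB97M-V/def2-TZVP. Now count from the method that produced the geometries: going from B3LYP-D3(BJ)/def2-SVP to M06-2X/def2-TZVP//B3LYP-D3(BJ)/def2-SVP, in electronic energy in the gas phase, raises the barrier, counted from the reactant at its lowest located minimum, by 2.2 kcal/mol. Take the next method, and going from B3LYP-D3(BJ)/def2-SVP to PBE0-D3(BJ)/def2-TZVP//B3LYP-D3(BJ)/def2-SVP, in electronic energy in the gas phase, lowers the barrier, counted from the reactant at its lowest located minimum, by 1.2 kcal/mol. For the remaining comparison, going from B3LYP-D3(BJ)/def2-SVP to ωB97X-D/6-311+G(d,p)//B3LYP-D3(BJ)/def2-SVP, in electronic energy in the gas phase, raises the barrier, counted from the reactant at its lowest located minimum, by 3.0 kcal/mol.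

And what does a continuum medium do? At B3LYP-D3(BJ)/def2-SVP, in electronic energy, a conductor-like polarizable continuum model of acetonitrile in place of the gas phase moves the barrier, counted from the reactant at its lowest located minimum, by 1.0 kcal/mol: the two values count as about the same. Switch the model, and at B3LYP-D3(BJ)/def2-SVP, in electronic energy, the SMD (solvation model based on density) continuum model of acetonitrile in place of the gas phase moves the barrier, counted from the reactant at its lowest located minimum, by 0.8 kcal/mol: the two values count as about the same. Turn to the other solvent, and at B3LYP-D3(BJ)/def2-SVP, in electronic energy, a conductor-like polarizable continuum model of toluene in place of the gas phase moves the barrier, counted from the reactant at its lowest located minimum, by 0.5 kcal/mol: the two values count as about the same. Switch the model once again, and at B3LYP-D3(BJ)/def2-SVP, in electronic energy, the SMD (solvation model based on density) continuum model of toluene in place of the gas phase moves the barrier, counted from the reactant at its lowest located minimum, by 0.4 kcal/mol: the two values count as about the same.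

Where does the step lead, then? The step has a reaction energy of 13.0 kcal/mol at B3LYP-D3(BJ)/def2-SVP in the gas phase, in electronic energy, between the minima at the two ends of the path. It also has a reaction energy of 12.6 kcal/mol at ωB97M-V/def2-TZVP//B3LYP-D3(BJ)/def2-SVP in the gas phase, in electronic energy, between the minima at the two ends of the path.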